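Let us start from the drawing on the board. The reaction of the trifluoromethyl member is `FC(F)(F)[C:9]([CH:1]=[CH2:4])=[CH2:7].COC(=O)[C:6](Cl)=[CH2:2]>>COC(=O)[C@:6]1(Cl)[CH2:7][C:9](C(F)(F)F)=[CH:1][CH2:4][CH2:2]1`, with the diene `FC(F)(F)[C:9]([CH:1]=[CH2:4])=[CH2:7]` and the dienophile `COC(=O)[C:6](Cl)=[CH2:2]`. The methyl member uses the diene `C[C:9]([CH:1]=[CH2:4])=[CH2:7]` and the same dienophile. Only the group on C9 differs. We see C9 bonded to C1 and to C7, and it stands in neither of the two bonds that form, C4-C2 and C7-C6. That places the varied group next to C7, an atom that gains a bond, and next to C1. At the other end, C6 carries the chlorine and the ester group, and C2 is a methylene end. Closing both bonds gives a ring of six atoms, in which C1-C9 rises to a double bond, and C4-C1, C9-C7 and C2-C6 each drop to a single bond.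

From these structures one would expect the diene's filled orbital to donate into the dienophile's empty one. The forecaster reasoned that the chlorine and the ester group would make the dienophile strongly electron-poor. The forecaster expected the methyl group to push density into the diene and, probably mistakenly, to make C4 the more nucleophilic end, which with a methyl on C9 is normally C7. The forecaster expected the trifluoromethyl group to drain density from the diene and to make C7 less nucleophilic. The forecaster concluded that the methyl member would have the lower barrier. The forecaster judged how wide that gap would be.

Unless something else is named, an energy here is an electronic energy at ωB97M-V/def2-TZVP on geometries from B3LYP-D3(BJ)/def2-SVP in the gas phase, and a barrier is counted from the separated molecules. The blind forecast that the methyl member would have the lower barrier does not hold: the barrier in electronic energy above the separated molecules at ωB97M-V/def2-TZVP//B3LYP-D3(BJ)/def2-SVP in the gas phase for the methyl member, 18.2 kcal/mol, is higher than that for the trifluoromethyl member, 16.3 kcal/mol. In the calculation, the barrier in electronic energy above the separated molecules at ωB97M-V/def2-TZVP//B3LYP-D3(BJ)/def2-SVP in the gas phase of the trifluoromethyl member lies 1.9 kcal/mol below that of the methyl member. On the width of the gap, the blind forecast of 3.0 kcal/mol for the gap by which the methyl member would lie below the other, both barriers taken in electronic energy above the separated molecules at ωB97M-V/def2-TZVP//B3LYP-D3(BJ)/def2-SVP in the gas phase, came out 4.9 kcal/mol too large.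

Now we turn to the transition states, one member at a time. The trifluoromethyl member has an exo transition state with a ring of six reacting atoms and with the ester carbonyl s-cis to the dienophile's reacting double bond. The methyl member has an exo transition state with a ring of six reacting atoms and with the ester carbonyl s-cis to the dienophile's reacting double bond. The bond orders are of Wiberg's kind, in the IAO basis, at B3LYP-D3(BJ)/def2-SVP. The varied group stands next to C7. The next bond to ask about is C7-C6, and beside it C4-C2. At the transition state of the trifluoromethyl member, C7-C6 is less advanced than C4-C2, and at the transition state of the methyl member, C4-C2 is further along than C7-C6. Bond by bond, the two members are about the same in the mean share of their change in bond order that the two forming bonds have made, the share of its change in bond order that C4-C2 has made, the share of its change in bond order that C7-C6 has made and the synchronicity, all at the transition state. Along the path, the transition state is early in both members.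

Where does the step end? It ends at the rings `COC(=O)[C@@]1(Cl)CCC=C(C(F)(F)F)C1` and `COC(=O)[C@]1(Cl)CCC=C(C)C1`. The reaction energy in electronic energy between the separate, relaxed molecules of the two sides at ωB97M-V/def2-TZVP//B3LYP-D3(BJ)/def2-SVP in the gas phase for the methyl member, -50.2 kcal/mol, is higher than that for the trifluoromethyl member, -52.1 kcal/mol. We come back to the two barriers for a last look. The barrier in electronic energy above the separated molecules at B3LYP-D3(BJ)/def2-SVP in the gas phase for the methyl member, 10.7 kcal/mol, is higher than that for the trifluoromethyl member, 9.3 kcal/mol.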